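`C/[N+:8]([CH2-:9])=[CH:6]/C#N.C1[CH:5]=[CH:2]1`

What does it take to make C6-C5 and C9-C2 and to turn C5-C2 into a single bond in `C/[N+:8]([CH2-:9])=[CH:6]/C#N.C1[CH:5]=[CH:2]1>>C[N:8]1[CH2:9][C@H:2]2C[C@H:5]2[C@H:6]1C#N`?

As drawn, from left to right, this step is a 1,3-dipolar cycloaddition of an azomethine ylide to an alkene. Let us take the molecules one at a time. The ylide is `[CH2-:9]/[N+:8](C)=[CH:6]\C#N`. Its formal positive charge stands on N8, which bears the methyl group, and its formal negative charge stands on C9, a methylene end. The cyano group and one hydrogen sit on C6. The alkene is cyclopropene, `[CH:2]1=[CH:5]C1`, a three-membered ring with its double bond between C5 and C2, and each of these two atoms bears one hydrogen. On the product side stands the single molecule `C[N:8]1[CH2:9][C@H:2]2C[C@H:5]2[C@H:6]1C#N`, which has no formal charges. Two new bonds appear there: C6-C5 forms and C9-C2 forms, in the same step. C5-C2 drops to a single bond, and the nitrogen-carbon double bond of the ylide is drawn single. No atom pair in the drawing loses its connection. A five-membered ring closes through N8, C9, C2, C5 and C6, fused to the three-membered ring, and the product is drawn with defined configurations at C2, C5 and C6.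

A reaction energy here is the product side's energy less the reactant side's, taken between the separate, relaxed molecules of the two sides; the class is one in which two molecules become one; geometries, harmonic frequencies and energies are all computed at B3LYP-D3(BJ)/def2-SVP in the gas phase; free energies are for ideal gases at 298.15 K, each species at 1 atm. In electronic energy the reaction energy is -85.7 kcal/mol, in free energy -66.0 kcal/mol: this step's correction comes to +19.7 kcal/mol. +15.5 kcal/mol is the entropy term by itself: two freely moving molecules have become one, which trades translation and rotation for vibration; beside the entropy term stands +4.2 kcal/mol of zero-point energy and thermal enthalpy. Taking every class together, over 22,021 computed steps in which two molecules become one, none larger than 28 non-hydrogen atoms, around a median of +18.1 kcal/mol, four in five of the corrections lie from +16.1 kcal/mol to +19.7 kcal/mol; a step of an unknown class can go by this: add 18.1 kcal/mol to its electronic reaction energy, give or take 2.0 kcal/mol. That count is mostly of cycloadditions, though, and a whole class of any kind can lie outside its margin, often at about 15 kcal/mol. In this one class 449 steps are counted: median correction +18.7 kcal/mol, four fifths of them between +17.6 kcal/mol and +19.7 kcal/mol; this step lies at the upper end of that range. With the class known, add 18.7 kcal/mol to a further step's electronic reaction energy to get the one in free energy, with a margin of 1.1 kcal/mol (how far that range reaches from its median); neither margin says how accurate a reaction energy is at this level: each measures the spread of the correction. Here the rule by the count of molecules yields -67.6 kcal/mol and the calculation -66.0 kcal/mol: a gap of 1.6 kcal/mol, inside that rule's margin of 2.0 kcal/mol. With the class known, -85.7 kcal/mol plus 18.7 kcal/mol comes to -67.0 kcal/mol, which leaves 1.0 kcal/mol to the computed -66.0 kcal/mol, inside the class's margin of 1.1 kcal/mol; on this step the class's rule is the closer of the two.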